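Notes to self, one reaction. Start with `O=[C:7]1[CH2:4][CH2:8][C@@H:1]1c1ccncc1`: a four-membered carbon ring holding a ketone, with a pyridine ring hanging off it. Walk round the small ring. C7 is the carbonyl carbon; it carries the oxygen and has C1 on one side and C4 on the other. C1 is the substituted position: it holds one hydrogen and the pyridine ring, attached through the ring carbon para to the nitrogen, and it is a stereocentre as drawn. C4 and C8 are both plain methylene groups, with C8 sitting between C4 and C1. The pyridine ring therefore stands on a reacting atom, directly next to the carbonyl carbon. The oxygen stands on C7, while C4 and C8 carry hydrogens and nothing else. There are no formal charges anywhere.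

The reaction as drawn is `O=[C:7]1[CH2:4][CH2:8][C@@H:1]1c1ccncc1>>O=[C:7]=[CH2:4].c1cc([CH:1]=[CH2:8])ccn1`. The four-membered ring comes apart across two opposite sides: C4-C8 breaks and C1-C7 breaks. In the same step, C4-C7 rises to a double bond and C8-C1 rises to a double bond.

Two molecules come out of the one ring. `[CH2:4]=[C:7]=O` is the ketene: C7 keeps the oxygen, and C4 is the methylene end. `[CH2:8]=[CH:1]c1ccncc1` is a pyridine carrying a vinyl group: C1 keeps its hydrogen and the pyridine ring, and C8 is the terminal methylene. The carbonyl group thus ends up in the ketene and the pyridine ring in the alkene, attached at the same ring position as in the starting ketone. C1 has three neighbours in that alkene and is no stereocentre there. The six atoms of the pyridine ring are drawn the same on both sides of the arrow.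

A card of this reaction's class is counted over 32 reactions that we have computed ourselves, each with a path that joins its two ends; each is, as drawn, a [2+2] cycloreversion of a cyclobutanone to a ketene and an alkene; all of them start from a 2-substituted cyclobutanone or a 3-substituted cyclobutanone; the card was counted without this reaction, of which the same holds. Energies are electronic energies at ωB97M-V/def2-TZVP//B3LYP-D3(BJ)/def2-SVP in the gas phase; a barrier counts from the minimum at the reactant end of the path. From 49.3 kcal/mol to 58.6 kcal/mol run the middle eight tenths of the card's barriers; their median, 55.2 kcal/mol, is what the card estimates for this reaction. Tried on its own members, each left out in turn, the median of the others misses the calculated barrier by 3.6 kcal/mol on the mean; 41% of these estimates lie within two kcal/mol. Calculated, this reaction's barrier is 56.4 kcal/mol. Against the card's middle eight tenths this barrier lies inside the span. At 1.2 kcal/mol too low, the estimate's miss is smaller than the card's mean error of 3.6 kcal/mol. At the saddle point, C4-C8 measures 2.46 Å to 2.65 Å in eight of ten of the card's reactions; the estimate, their median, is 2.58 Å, the calculated length 2.39 Å, 0.19 Å apart; C1-C7 measures 1.68 Å to 1.81 Å in eight of ten of the card's reactions; the estimate, their median, is 1.73 Å, the calculated length 1.84 Å, 0.11 Å apart. Judged by how far the bond changes have come, the transition state is central.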